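We start from what the forecaster could see: the structures, the bonds that change, the level and the medium, and not one number of the calculation. Let us write the step on the board: `c1coc(/[CH:3]=[CH:1]/[CH:5]=[CH2:9])c1.c1coc(C[CH:6]=[O:7])n1>>c1coc([C@@H:3]2[CH:1]=[CH:5][CH2:9][C@@H:6](Cc3ncco3)[O:7]2)c1`. As drawn, from left to right, this step is a hetero-Diels-Alder reaction of a diene with a heterodienophile. Partner A is `[CH2:9]=[CH:5]/[CH:1]=[CH:3]/c1ccco1`, which bears C1, C3, C5 and C9, and partner B is `[O:7]=[CH:6]Cc1ncco1`, which bears C6 and O7.

Let us read the drawing slowly. C9 is the methylene end of the chain. C3 is the other end, and it carries the furan ring. C6 is the aldehyde carbon and O7 is its oxygen. Following the drawn bonds, C9-C6 forms and C3-O7 forms, so two bonds form and a ring of six atoms closes: C3, C1, C5, C9, C6 and O7. In the product, C5-C1 is a double bond, while C9-C5, C1-C3 and C6-O7 are single bonds.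

Now we follow the forecaster's thinking. The forecaster reasoned that the furan ring on C3 would act as a donor and would put the largest lobe of the occupied frontier orbital on the remote end, C9. It expected the empty frontier orbital of the aldehyde to be concentrated on C6. The forecaster concluded that C9 with C6 should be the strong pairing, and that O7 should approach C3 more loosely. The C9-C6 contact was thus expected to be clearly advanced at the saddle point, with the C3-O7 distance still long. On the energy, the forecaster judged an aldehyde to be a reluctant partner without an acid to activate it, and it thought that the furan should lower the cost somewhat. The forecaster reasoned that with one bond advanced and the other barely begun the geometry as a whole would be central.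

Now we go to the calculation, and we begin with the climb. Energies are given in electronic energy at ωB97M-V/def2-TZVP//B3LYP-D3(BJ)/def2-SVP in the gas phase and a barrier is counted from the separated molecules, unless something else is named. The path computed for this step runs through the exo saddle point. We take the saddle point apart into its two bent partners and ask what each costs and what their contact returns. The 22.6 kcal/mol of electronic energy to distort partner A, the 20.0 kcal/mol of electronic energy to distort partner B and the electronic interaction energy of -24.4 kcal/mol between them add up to the barrier of 18.2 kcal/mol in electronic energy above the separated molecules at B3LYP-D3(BJ)/def2-SVP in the gas phase. Comparing the two partners, the electronic distortion energy of partner A at B3LYP-D3(BJ)/def2-SVP in the gas phase, 22.6 kcal/mol, is larger than that of partner B, 20.0 kcal/mol. The figure we carry forward is a barrier of 23.6 kcal/mol in electronic energy above the separated molecules at ωB97M-V/def2-TZVP//B3LYP-D3(BJ)/def2-SVP in the gas phase. The blind forecast of 22.0 kcal/mol for the barrier in electronic energy above the separated molecules at ωB97M-V/def2-TZVP//B3LYP-D3(BJ)/def2-SVP in the gas phase came out 1.6 kcal/mol too low, which counts as a hit.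

Let us turn to the geometry of the saddle point and take the two new bonds in turn. On the carbon-carbon side, the optimised structure has a C9-C6 distance of 1.89 Å at the transition state. The forecast of 2.05 Å for C9-C6 came out 0.16 Å too long. The carbon-oxygen side has a C3-O7 distance of 2.27 Å. The forecast of 2.45 Å for C3-O7 came out 0.18 Å too long. For comparison we write the finished ring beside them, which has a C9-C6 distance of 1.53 Å at the product end of the path and a C3-O7 distance of 1.42 Å. For the step as drawn, the energy balance is a reaction energy that comes to -26.1 kcal/mol in electronic energy between the separate, relaxed molecules of the two sides at ωB97M-V/def2-TZVP//B3LYP-D3(BJ)/def2-SVP in the gas phase.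

Back at the saddle point, the structure has a single imaginary frequency of 495i cm-1. We look at how that motion is shared out. C9-C6 makes up 88% of the stretching of the two forming bonds in the imaginary mode, and C3-O7 makes up 12% of the stretching of the two forming bonds in the imaginary mode.

We need one more yardstick on the board. Bond orders are Wiberg bond orders in the IAO basis and charges are IAO charges, at B3LYP-D3(BJ)/def2-SVP. With that in hand we can ask how far the bonds have come. The saddle point has a C9-C6 bond order of 0.56 at the transition state and a C3-O7 bond order of 0.23. Along the chain we read a C5-C1 bond order of 1.45, a C9-C5 bond order of 1.34 and a C1-C3 bond order of 1.41. The aldehyde bond stands at a C6-O7 bond order of 1.42. Set against the two ends of the path, C9-C6 stands at 56% of its change in bond order, and C3-O7 stands at 24% of its change in bond order. The two forming bonds have made 40% of their change in bond order on average. The blind forecast that the transition state would be central does not hold: the saddle point is early.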